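Which groups sit on and next to the reacting atoms? The step as drawn is `Clc1cccc([C:9]2=[C:2](Cl)[CH2:4][C:5](=[O:8])[CH2:7]2)c1>>[O+:8]#[C-:5].Clc1cccc([C:9]([C:2](Cl)=[CH2:4])=[CH2:7])c1`. As drawn, from left to right, this step is a cheletropic loss of carbon monoxide from a cyclic ketone to a diene.

What is the reactant? It holds a five-membered ring of carbon atoms: C9, C2, C4, C5 and C7. C5 is the ketone carbon, doubly bonded to O8, and the methylene carbons C4 and C7 flank it. C2 and C9 share the ring's double bond. C2 bears a chlorine, and C9 bears a chlorophenyl group whose own chlorine stands meta to C9.

What leaves the ring? C5 and O8 leave as carbon monoxide, `[C-:5]#[O+:8]`, a neutral molecule drawn with a positive charge on O8 and a negative charge on C5. C4-C5 breaks and C7-C5 breaks, both in the same step. The other product is the open-chain diene `C=C(Cl)C(=C)c1cccc(Cl)c1`. The ring's five carbons divide into one in carbon monoxide and four in the chain of the diene.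

Which bonds are new on the product side? Neither product holds a bond between atoms that were unbonded in the reactant. C4-C2 rises to a double bond, and C9-C7 rises to a double bond, while C2-C9 drops to a single bond. C5-O8, a double bond in the ketone, is drawn as a triple bond in carbon monoxide.

Where do the former ring atoms stand in the diene? C4 and C7 are its two methylene ends, and C2 and C9 are its inner carbons.

Throughout this class one molecule becomes two; energies, geometries and harmonic frequencies alike come from B3LYP-D3(BJ)/def2-SVP, gas phase; each reaction energy is the difference between the separate, relaxed molecules of the two sides: what the product side has, less what the reactant side has. This step's reaction energy is 32.5 kcal/mol in electronic energy and 28.3 kcal/mol with zero-point energy: a correction of -4.2 kcal/mol.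

Splitting one molecule into two turns some vibrations into free motion; each vibration holds zero-point energy even at absolute zero, and the product side carries less of that energy. Over all 8,144 computed steps in which one molecule becomes two, whatever their class, none larger than 24 non-hydrogen atoms, the median correction is -3.8 kcal/mol, four in five from -5.0 kcal/mol to -2.4 kcal/mol; where no class is known, take 3.8 kcal/mol off the electronic reaction energy and keep a margin of 1.4 kcal/mol.

Set apart as this class, 454 counted steps show a median correction of -4.1 kcal/mol, with -4.3 kcal/mol to -3.8 kcal/mol for four in five; this step's own correction lies inside that range. To estimate the reaction energy with zero-point energy of a further step of this class, take 4.1 kcal/mol off its electronic reaction energy and allow 0.3 kcal/mol, that range's farthest reach from its median; neither margin says how accurate a reaction energy is at this level: each measures the spread of the correction.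

Worked on this step, the rule by the count of molecules gives 28.7 kcal/mol; computed: 28.3 kcal/mol; 0.4 kcal/mol apart, inside the count's margin of 1.4 kcal/mol. By the class's median, 32.5 kcal/mol less 4.1 kcal/mol, the estimate for this step is 28.4 kcal/mol: a gap of 0.1 kcal/mol to the computed 28.3 kcal/mol, inside the class's margin of 0.3 kcal/mol; of the two the class's rule lands nearer. B3LYP-D3(BJ)/def2-SVP puts this step's electronic reaction energy too high: on the same geometries ωB97M-V/def2-TZVP gives +25.7 kcal/mol.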